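How high is the barrier of this step, and how far does that number differ from level to level on the same geometries?

The step as drawn is `CC[C:7]#[N+:1][CH2-:4].COC(OC)[C:6]#[C:8]C>>CC[C:7]1=[N:1][CH2:4][C:6](C(OC)OC)=[C:8]1C`. On the left, C7 carries an ethyl group and is bonded to N1, which bears a formal positive charge. C4, the methylene end on N1, bears a formal negative charge. In the other molecule, C6 carries a carbon with two methoxy groups and C8 carries a methyl group. The step drawn here, read from left to right, is a 1,3-dipolar cycloaddition of a nitrile ylide to an alkyne. Two bonds form, C7-C8 and C4-C6, and the product has a five-membered ring of C7, N1, C4, C6 and C8.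

The saddle point and the minima on both sides were optimised at B3LYP-D3(BJ)/def2-SVP in the gas phase. Every other level below is a single point on those geometries. What is the climb on the level of the optimisation itself, and what is the reaction energy? Unless something else is named, an energy here is an electronic energy at B3LYP-D3(BJ)/def2-SVP in the gas phase, and a barrier is counted from the separated molecules. The calculation arrives at a barrier in electronic energy above the separated molecules at B3LYP-D3(BJ)/def2-SVP in the gas phase that comes to 2.9 kcal/mol. For the step as a whole it finds a reaction energy of -96.4 kcal/mol in electronic energy between the separate, relaxed molecules of the two sides at B3LYP-D3(BJ)/def2-SVP in the gas phase.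

What do the single points make of those geometries? The first one to ask is B3LYP/6-31G(d). On those geometries the step has a barrier in electronic energy above the separated molecules at B3LYP/6-31G(d)//B3LYP-D3(BJ)/def2-SVP in the gas phase that comes to 8.6 kcal/mol. The two sides of the step are separated by a reaction energy of -90.3 kcal/mol in electronic energy between the separate, relaxed molecules of the two sides at B3LYP/6-31G(d)//B3LYP-D3(BJ)/def2-SVP in the gas phase. Set against B3LYP-D3(BJ)/def2-SVP, B3LYP/6-31G(d)//B3LYP-D3(BJ)/def2-SVP raises the barrier, counted from the separated molecules, by 5.7 kcal/mol, both in electronic energy in the gas phase.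

Next comes B3LYP-D3(BJ)/def2-TZVP, where the basis set is the one thing altered. On the same geometries the step has a barrier in electronic energy above the separated molecules at B3LYP-D3(BJ)/def2-TZVP//B3LYP-D3(BJ)/def2-SVP in the gas phase that comes to 5.3 kcal/mol. The step as a whole carries a reaction energy of -89.4 kcal/mol in electronic energy between the separate, relaxed molecules of the two sides at B3LYP-D3(BJ)/def2-TZVP//B3LYP-D3(BJ)/def2-SVP in the gas phase. Set against B3LYP-D3(BJ)/def2-SVP, B3LYP-D3(BJ)/def2-TZVP//B3LYP-D3(BJ)/def2-SVP raises the barrier, counted from the separated molecules, by 2.4 kcal/mol, both in electronic energy in the gas phase.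

The three remaining levels keep that basis set and differ in the functional. Take PBE0-D3(BJ)/def2-TZVP first. Computed on those geometries is a barrier in electronic energy above the separated molecules at PBE0-D3(BJ)/def2-TZVP//B3LYP-D3(BJ)/def2-SVP in the gas phase that comes to 4.3 kcal/mol. Beside it stands a reaction energy of -101.1 kcal/mol in electronic energy between the separate, relaxed molecules of the two sides at PBE0-D3(BJ)/def2-TZVP//B3LYP-D3(BJ)/def2-SVP in the gas phase. Set against B3LYP-D3(BJ)/def2-SVP, PBE0-D3(BJ)/def2-TZVP//B3LYP-D3(BJ)/def2-SVP raises the barrier, counted from the separated molecules, by 1.4 kcal/mol, both in electronic energy in the gas phase.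

And M06-2X/def2-TZVP? The same geometries yield a barrier in electronic energy above the separated molecules at M06-2X/def2-TZVP//B3LYP-D3(BJ)/def2-SVP in the gas phase that comes to 6.6 kcal/mol. For the whole step there is a reaction energy of -93.9 kcal/mol in electronic energy between the separate, relaxed molecules of the two sides at M06-2X/def2-TZVP//B3LYP-D3(BJ)/def2-SVP in the gas phase. Set against B3LYP-D3(BJ)/def2-SVP, M06-2X/def2-TZVP//B3LYP-D3(BJ)/def2-SVP raises the barrier, counted from the separated molecules, by 3.7 kcal/mol, both in electronic energy in the gas phase.

That leaves ωB97M-V/def2-TZVP. On those geometries the step now carries a barrier in electronic energy above the separated molecules at ωB97M-V/def2-TZVP//B3LYP-D3(BJ)/def2-SVP in the gas phase that comes to 5.7 kcal/mol. The two sides of the step are separated by a reaction energy of -99.3 kcal/mol in electronic energy between the separate, relaxed molecules of the two sides at ωB97M-V/def2-TZVP//B3LYP-D3(BJ)/def2-SVP in the gas phase. Set against B3LYP-D3(BJ)/def2-SVP, ωB97M-V/def2-TZVP//B3LYP-D3(BJ)/def2-SVP raises the barrier, counted from the separated molecules, by 2.8 kcal/mol, both in electronic energy in the gas phase.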